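On the drawing `CC[C@:10]12[CH:1]=[CH:9][C@H:5]([CH2:11][CH2:8]1)[C:6](C#N)=[C:7]2C#N>>CC[c:10]1[cH:1][cH:9][cH:5][c:6](C#N)[c:7]1C#N.[CH2:11]=[CH2:8]`, the bridgehead carbon C10 carries an ethyl group and the bridgehead carbon C5 carries a hydrogen. As drawn, from left to right, this step is a retro-Diels-Alder loss of an alkene from a bicyclooctadiene to an arene.

The reactant `CC[C@:10]12[CH:1]=[CH:9][C@H:5]([CH2:11][CH2:8]1)[C:6](C#N)=[C:7]2C#N` is a cage: the two bridgeheads C10 and C5 are joined by three bridges of two carbons each. One bridge is C1-C9, drawn double, with a hydrogen on each of its carbons. Another is C6-C7, also drawn double, and each of its carbons carries a cyano group, with C7 bonded to C10 and C6 bonded to C5. The remaining bridge is the pair of methylene carbons C8 and C11.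

The product side holds two molecules, and the drawing has two bonds breaking: C10-C8, at the carbon with the ethyl group, and C5-C11, at the carbon with the hydrogen. The methylene pair comes away as ethene, `[CH2:11]=[CH2:8]`, and C11-C8 rises to a double bond. The other six carbons make up the arene `CC[c:10]1[cH:1][cH:9][cH:5][c:6](C#N)[c:7]1C#N`, a benzene ring with an ethyl group on C10 and cyano groups on C7 and C6, three neighbouring ring carbons. C10-C1, C10-C7, C9-C5 and C5-C6 gain double-bond character. C1-C9 and C6-C7, drawn double in the cage, become bonds of the arene ring.

Energies, geometries and harmonic frequencies alike come from B3LYP-D3(BJ)/def2-SVP, gas phase; a reaction energy here is the product side's energy less the reactant side's, taken between the separate, relaxed molecules of the two sides; throughout this class one molecule becomes two; free energies are for ideal gases at 298.15 K, each species at 1 atm. In electronic energy the reaction energy is 0.6 kcal/mol, in free energy -16.2 kcal/mol: this step's correction comes to -16.8 kcal/mol. One molecule ends as two, so vibration has turned into free motion: the entropy term alone comes to -13.9 kcal/mol; beside the entropy term stands -2.9 kcal/mol of zero-point energy and thermal enthalpy. Leaving the class aside and counting all 8,144 computed steps in which one molecule becomes two, none larger than 24 non-hydrogen atoms, the median of the corrections is -15.1 kcal/mol and four in five fall between -17.1 kcal/mol and -13.3 kcal/mol; a step of an unknown class can go by this: take 15.1 kcal/mol off its electronic reaction energy, give or take 2.0 kcal/mol. The margin is too narrow for some kinds of splitting, though, which take off about 18 kcal/mol. Counting this class alone, 149 steps give a median correction of -16.5 kcal/mol, four in five between -17.0 kcal/mol and -15.8 kcal/mol; the step told here stands inside that range. The finer rule puts the reaction energy in free energy of a further step of the class at its electronic reaction energy less 16.5 kcal/mol, margin 0.7 kcal/mol, as far as that range reaches from the median; both margins are on the correction between the two kinds of energy, neither on the level's own error. The coarser rule, worked on this step, gives -14.5 kcal/mol where the calculation has -16.2 kcal/mol: 1.7 kcal/mol apart, inside the coarser rule's margin of 2.0 kcal/mol. The class's rule, worked likewise: 0.6 kcal/mol less 16.5 kcal/mol gives -15.9 kcal/mol, 0.3 kcal/mol from the computed -16.2 kcal/mol, inside the class's margin of 0.7 kcal/mol; on this step the class's rule is the closer of the two.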